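Two bonds have to form and two have to break in `COC(OC)[CH2:4][OH:8].C1C[C:3](=[O:7])C1>>COC(OC)[CH:4]=[O:8].C1C[CH:3]([OH:7])C1`: H4-C3 and H8-O7 are the new bonds, and H4-C4 and O8-H8 are lost. The step drawn here, read from left to right, is an uncatalysed transfer of two hydrogens from an alcohol to a carbonyl group. The left side holds `COC([CH2:4][OH:8])OC`, an alcohol whose carbon C4 carries the hydroxyl oxygen O8, with H8 on it, and the hydrogen H4. Bonded to C4 is a carbon with two methoxy groups, and this part of the molecule appears unchanged on the right. The other molecule, `[O:7]=[C:3]1CCC1`, is a ketone with a four-membered ring, and its carbonyl carbon C3 is joined to O7 by a double bond. The right side holds `COC([CH:4]=[O:8])OC`, where C4-O8 rises to a double bond, and `[OH:7][CH:3]1CCC1`, where C3-O7 drops to a single bond and the ring now carries the former H4 on C3 and the former H8 on O7. Read from the drawing, H4 passes from C4 to C3 and H8 passes from O8 to O7, so one molecule gives two hydrogens, the other takes them, and the four-membered ring stays closed. One hydrogen travels between two carbons and the other between two oxygens. What the drawing leaves open is the energy and the extent of bond change along the path.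

What follows is electronic energy at B3LYP-D3(BJ)/def2-SVP in the gas phase, with each barrier counted from the complex of the two partners, wherever nothing else is named. Bond orders are Wiberg bond orders in the IAO basis and charges are IAO charges. The four pairs of atoms to read along the path are H4 and C3, H8 and O7, H4 and C4, and O8 and H8. At 3% of the stretch of the path in which the bonds change, the electronic energy at B3LYP-D3(BJ)/def2-SVP in the gas phase is 12.1 kcal/mol above the complex of the two partners, with H4-C3 at 1.88 Å (bond order 0.05), H8-O7 at 1.62 Å (0.11), H4-C4 at 1.10 Å (0.89), O8-H8 at 0.98 Å (0.76).

Where does the transition state lie? At the transition state the four forming and breaking bonds stand, on average, at 52% of their change in bond order; under 40% counts as early and over 60% as late, so it is central; the per cent of the stretch measures something else, the place on the way. H8 is the atom common to H8-O7 and O8-H8, and H4 the atom common to H4-C4 and H4-C3. H8-O7 and O8-H8 are about equally far along at the transition state, and H4-C4 and H4-C3 are about equally far along at the transition state.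

How high does the transition state stand? The climb comes out as a barrier of 33.4 kcal/mol at B3LYP-D3(BJ)/def2-SVP in the gas phase, in electronic energy, above the complex of the two partners. Beside it stands a barrier of 38.7 kcal/mol at ωB97M-V/def2-TZVP//B3LYP-D3(BJ)/def2-SVP in the gas phase, in electronic energy, above the complex of the two partners. The path runs in one stage.

Again the atoms to read are H4 between C4 and C3, and H8 between O8 and O7. At 76% of the stretch of the path in which the bonds change, the electronic energy at B3LYP-D3(BJ)/def2-SVP in the gas phase is 23.1 kcal/mol above the complex of the two partners, with H4-C3 at 1.12 Å (bond order 0.80), H8-O7 at 0.98 Å (0.75), H4-C4 at 1.65 Å (0.12), O8-H8 at 1.63 Å (0.12). The path goes on beyond the point at 76% of that stretch: the energy there is still 14.0 kcal/mol above the minimum at the product end of the path. The step carries a reaction energy of 9.1 kcal/mol at B3LYP-D3(BJ)/def2-SVP in the gas phase, in electronic energy, between the minima at the two ends of the path.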